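`COC(=O)C[N+:6]([B-:9](Cl)(Cl)[CH2:3][CH:8]=[CH2:2])=[CH2:4]>>COC(=O)C[N:6]([B:9](Cl)Cl)[CH2:4][CH2:2][CH:8]=[CH2:3]`

`CC(C)(C)[N+:6]([B-:9](Cl)(Cl)[CH2:3][CH:8]=[CH2:2])=[CH2:4]>>CC(C)(C)[N:6]([B:9](Cl)Cl)[CH2:4][CH2:2][CH:8]=[CH2:3]`

Taken from left to right as drawn, each of the two reactions is a transfer of the allyl group from boron to the imine carbon within the adduct of an allylborane with an imine, over a ring of six, giving an aminoborane.

Same in both: the left-hand side is one adduct with the same core. B9 carries two chlorines and the allyl chain through C3, with C3 joined to C8 and C8 double-bonded to C2. B9 is also bonded to N6, and N6 is double-bonded to the methylene carbon C4. Formal charges as drawn: minus on B9, plus on N6. The right-hand side is again one molecule, a neutral aminoborane. N6 is bonded to B9 and to C4, and C4 now heads a four-carbon chain running C4, C2, C8, C3, with a terminal alkene between C8 and C3.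

New on the right: the C2-C4 bond forms. Gone: the C3-B9 bond breaks. C2-C8 drops to a single bond, C8-C3 rises to a double bond, and N6-C4 drops to a single bond.

The one changed group is the third substituent on N6. The (methoxycarbonyl)methyl member has a methylene carrying a methyl ester there, and the tert-butyl member has a tert-butyl group. On each side it stands directly on N6, an atom whose bond to C4 changes. In the (methoxycarbonyl)methyl member, the ester group sits one carbon away from N6.

Both reaction energies are defined alike: the difference between the reactant and the product, each at its lowest located minimum, with the left-hand side subtracted; gas phase and electronic energy are common to the four reaction energies; reactants and products keep the structures optimised at B3LYP-D3(BJ)/def2-SVP, at whichever level their energy is computed; two reaction energies within 1.0 kcal/mol of each other are too close to call; otherwise the more negative one is named as the lower.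

The (methoxycarbonyl)methyl member's reaction energy at B3LYP-D3(BJ)/def2-SVP amounts to -22.9 kcal/mol, the tert-butyl member's to -17.8 kcal/mol; the two differ by 5.1 kcal/mol, with the (methoxycarbonyl)methyl member the lower.

At ωB97M-V/def2-TZVP the reaction energy of the (methoxycarbonyl)methyl member is -22.9 kcal/mol and that of the tert-butyl member -17.4 kcal/mol; the difference comes to 5.5 kcal/mol, and the lower value belongs to the (methoxycarbonyl)methyl member.

The tert-butyl member's reaction energy less the (methoxycarbonyl)methyl member's equals the energy of an exchange on paper, in which the tert-butyl member's reaction runs forwards and the (methoxycarbonyl)methyl member's backwards.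

The (methoxycarbonyl)methyl member's reaction energy shifts by 0.0 kcal/mol between B3LYP-D3(BJ)/def2-SVP and ωB97M-V/def2-TZVP; the tert-butyl member's shifts by +0.4 kcal/mol; the difference between the two changes by 0.4 kcal/mol, from +5.1 kcal/mol to +5.5 kcal/mol.

For 182 counted pairs from 134 reactions of the class, a reaction energy shifts by 0.6 kcal/mol in the median, a difference by 0.6 kcal/mol (sizes only); eight in ten differences change by 1.0 kcal/mol at most; 102 pairs can be ranked at B3LYP-D3(BJ)/def2-SVP, and at ωB97M-V/def2-TZVP the ranking is unchanged in 89, reversed in none and lost, as too close, in 13; this pair is one of the pairs counted for the class.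

In the case of one more pair from this class, the difference at ωB97M-V/def2-TZVP can be put equal to the one at B3LYP-D3(BJ)/def2-SVP, a rule that is off by 1.0 kcal/mol or less eight times out of ten; of the 102 ranked pairs the ranking survives in 89; single reaction energies are shifted no more than differences in this class: 0.6 kcal/mol against 0.6 kcal/mol in the median; the 1.0 kcal/mol reflects how the differences scatter, not how accurate either level is.

For this pair the rule is off by 0.4 kcal/mol, a miss within the 1.0 kcal/mol that covers eight pairs in ten; the ranking is the same both times: the (methoxycarbonyl)methyl member lies lower at B3LYP-D3(BJ)/def2-SVP and at ωB97M-V/def2-TZVP.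

How often such an estimate holds was counted on some computed cases of the class; for further cases it may hold less often.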